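Take nothing on trust; begin with what is drawn: `CC(C)O[CH2:5][CH2:3][O:8][C:7](C)=[O:6]>>C[C:7]([OH:6])=[O:8].CC(C)O[CH:5]=[CH2:3]`. C5 bears the isopropoxy group through its oxygen, holds H5, and is joined to the methylene carbon C3. C3 bears O8, the single-bonded oxygen of the ester group, and O8 is joined to C7, which carries a methyl group and the carbonyl oxygen O6. Which bonds must change? H5-O6 forms, while H5-C5 and C3-O8 break. C5-C3 rises to a double bond, O8-C7 rises to a double bond, and C7-O6 drops to a single bond. Count the atoms that take part: H5, O6, C7, O8, C3 and C5 make a ring of six atoms at the transition state. The two molecules drawn on the right are `CC(=O)O` and `C=COC(C)C`.

The step drawn here, read from left to right, is an ester pyrolysis (syn elimination of an acid from a carboxylic or carbonic ester).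

What might one foresee from these structures alone? The forecaster mistook C5 for the carbon that develops positive character, which in an ester pyrolysis is the one losing the carboxylate, here C3, and so reasoned that the alkoxy group on C5 would stabilise that character and put the barrier below that of a plain alkyl ester. It argued that rebuilding the ring in a concerted way would still exact a price. The forecaster expected C3-O8 to begin breaking first, with proton transfer from C5 to O6 completing later. It reasoned that O8 would gain negative charge as that bond stretched, and that O6 would then become more basic. The forecaster judged that the transition state would be central. It expected a single transition state, reached in one continuous stage with no intermediate.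

Now to the calculation. Unless something else is named, an energy here is an electronic energy at B3LYP-D3(BJ)/def2-SVP in the gas phase, and a barrier is counted from the minimum at the reactant end of the path. By bond order is meant the Wiberg bond order in the IAO basis.

Where do H5, C5 and O8 stand near the start of the stretch? At 5% of the stretch of the path in which the bonds change the electronic energy at B3LYP-D3(BJ)/def2-SVP in the gas phase is 19.4 kcal/mol above the minimum at the reactant end of the path, with H5-O6 at 1.85 Å (bond order 0.04), H5-C5 at 1.09 Å (0.89), C3-O8 at 1.62 Å (0.84).

Where on that stretch is the saddle point? The transition state lies at 63% of the stretch of the path in which the bonds change.

How high does it stand? The calculation finds a 54.4 kcal/mol barrier in electronic energy above the minimum at the reactant end of the path at ωB97M-V/def2-TZVP//B3LYP-D3(BJ)/def2-SVP in the gas phase. Beside it stands a 49.2 kcal/mol barrier in electronic energy above the minimum at the reactant end of the path at B3LYP-D3(BJ)/def2-SVP in the gas phase. The blind forecast of 42.0 kcal/mol for the barrier in electronic energy above the minimum at the reactant end of the path at B3LYP-D3(BJ)/def2-SVP in the gas phase came out 7.2 kcal/mol too low.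

Its place by bond order comes next. The blind forecast that the transition state would be central holds: the three forming and breaking bonds have made 52% of their change in bond order at the transition state, on average: by that measure (under 40% early, over 60% late) it is central; where it lies on the way, in per cent of the stretch, is another measure.

In what sequence do C3-O8, H5-C5 and H5-O6 change? C3-O8 reaches half of its change at 58% of the stretch of the path in which the bonds change, H5-C5 reaches half of its change at 63% of that stretch, and H5-O6 reaches half of its change at 65% of that stretch. The blind forecast that C3-O8 would change before H5-C5 along the path stays open: the calculation does not settle it.

And the shape of the path? The forecast that the path would run in one stage holds: along the path the bonds change in one stage.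

What remains of H5-C5 and C3-O8 beyond the saddle point? At 99% of the stretch of the path in which the bonds change the electronic energy at B3LYP-D3(BJ)/def2-SVP in the gas phase is 28.8 kcal/mol above the minimum at the reactant end of the path, with H5-O6 at 0.99 Å (bond order 0.75), H5-C5 at 1.83 Å (0.07), C3-O8 at 2.21 Å (0.06).

At 99% of that stretch the path is not yet at its end: the energy there lies 22.1 kcal/mol above the minimum at the product end of the path. The step has a 6.7 kcal/mol reaction energy in electronic energy between the minima at the two ends of the path at B3LYP-D3(BJ)/def2-SVP in the gas phase.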